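Start with what hangs on the reacting atoms. In the reactant, `[CH2:5]=[CH:2][CH2:1][S@:9](=[O:6])C1CCC1`, sulfur S9 carries three groups: the oxygen O6, drawn with a double bond; a cyclobutyl group, joined through a ring carbon that bears one hydrogen; and an allyl chain, joined through its methylene carbon C1. Along that chain, C1 bears two hydrogens, the middle carbon C2 bears one, and the terminal carbon C5 is a methylene end, drawn with a double bond to C2. The chain carries no substituent on any of its three carbons, and O6 is bonded to sulfur alone. The change as drawn is `C1CC([S@:9]([CH2:1][CH:2]=[CH2:5])=[O:6])C1>>C1CC([S:9][O:6][CH2:5][CH:2]=[CH2:1])C1`.

As drawn, from left to right, this step is a [2,3]-sigmatropic rearrangement of an allylic sulfoxide or selenoxide (the Mislow-Evans type).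

Now follow the atoms through the drawing. O6 stays on S9 and gains a second neighbour, C5. The new bond is C5-O6, which forms in this step. C1-S9 breaks in the same step. The allyl chain therefore lets go of sulfur at one end and is held by oxygen at its other end. The carbon that was bonded to sulfur, C1, is the alkene end of the product, and the carbon that was the alkene end, C5, is the methylene on oxygen. In the chain, C2-C1 rises to a double bond and C5-C2 drops to a single bond. S9-O6 drops to a single bond as well, so sulfur ends up with two neighbours: O6 and the cyclobutyl group.

The product, `[CH2:1]=[CH:2][CH2:5][O:6][S:9]C1CCC1`, is an allylic sulfenate ester: the cyclobutyl group on sulfur, sulfur on oxygen, oxygen on the allyl chain. The cyclobutyl group comes through unchanged as drawn, and its ring keeps all four carbons. The reactant is drawn with a defined configuration at S9, and the product carries no such mark at sulfur. One bond forms and one breaks, and both belong to the same chain of atoms. At the saddle point the reacting atoms S9, O6, C5, C2 and C1 form a ring of five atoms.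

Counted from the minimum at the reactant end of the path, the energies are electronic, at B3LYP-D3(BJ)/def2-SVP in the gas phase; how far a bond has come is measured by the share made of its change in Wiberg bond order from end to end of the path. 14.4 kcal/mol up to the saddle point, -7.2 kcal/mol from end to end of the path. The saddle point has C5-O6 at 2.05 Å (bond order 0.38) and C1-S9 at 2.52 Å (bond order 0.33). 49%: so far, on the mean, the two forming and breaking bonds have come at the saddle point; over 96 steps of the class, computed alike, the median is 45%, and the middle eight tenths run from 39% to 49%: this step lies at the upper edge of that span, within a point of its end. Of these steps the half with a reaction energy of -10.2 kcal/mol or under has its saddle points at a median of 43%, the other half at 47%: in this class the bonds have come less far at the saddle points of the more downhill steps; this step is of the less downhill half. Three classes computed alike, in the order of their median reaction energies, each with that median and with the median of how far the bonds have come at its saddle points: an epoxidation of an alkene by a peracid (the Prilezhaev reaction), 177 steps: -53.6 kcal/mol, 27%; this step's class, 96 steps: -10.2 kcal/mol, 45%; a [2,3]-sigmatropic rearrangement of a propargylic sulfenate to an allenyl sulfoxide, 72 steps: +4.1 kcal/mol, 50%. Eight of ten or more of the steps of this step's class keep within 6 points of its median; allow for as much on a next step of the class; less far the more downhill that next step is. A basis as small as def2-SVP describes oxidised sulfur poorly. With the geometries unchanged, a better level, ωB97M-V/def2-TZVP, gives this step a barrier of 26.7 kcal/mol and a reaction energy of +2.2 kcal/mol. In electronic energy the step is therefore uphill, not downhill. At ωB97M-V/def2-TZVP the median reaction energy for this step's class would be about -1 kcal/mol in place of -10.2 kcal/mol. At ωB97M-V/def2-TZVP the median reaction energy for the [2,3]-sigmatropic rearrangement of a propargylic sulfenate to an allenyl sulfoxide would be about -4 kcal/mol in place of +4.1 kcal/mol, so over half of the steps counted for it are downhill, not uphill. In solution an allylic sulfoxide is as a rule more stable than its sulfenate, so that rearrangement usually runs slightly uphill.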